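I start with what is drawn. The diene is `Cl/[CH:3]=[CH:2]/[CH:5]=[CH2:1]`. Its ends are C1 and C3. C1 is a plain methylene end. C3 carries a chlorine. The other molecule is `COC(=O)[C:9](Br)=[CH2:8]`. C8 is its methylene end. C9 carries a bromine and the methyl ester group.

Now the bonds. C1-C8 forms. C3-C9 forms. That closes a ring, and the product is `COC(=O)[C@:9]1(Br)[CH2:8][CH2:1][CH:5]=[CH:2][C@@H:3]1Cl`. C5-C2 rises to a double bond. C1-C5 drops to a single bond. C2-C3 drops to a single bond. C8-C9 drops to a single bond. At the transition state the reacting atoms form a ring of six atoms. Its shape is endo, with the diene s-cis.

I note one thing about the pairing. The chlorine-bearing C3 is joined to the bromine-bearing C9. The two halogens end up on neighbouring ring carbons. C9 ends up with four non-hydrogen neighbours.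

How high would I put the barrier, with nothing but these drawings? The forecaster reasoned that the chlorine on C3 makes the s-cis arrangement costlier (a mistake, since in this E diene the chlorine points outward and does not crowd that arrangement) and weakens the diene as a donor. It thought the ester group helps the other partner. The forecaster argued that building the fully substituted C9 costs energy. It reasoned that the two halogens next to the forming bond would repel each other, so the barrier should land at the upper end of the usual range for such a cycloaddition. For the reaction energy the forecaster reasoned that trading two pi bonds for two sigma bonds should pay well, and that the new quaternary centre and the adjacent halogens would take back only a part of it.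

Now I need energies, and a convention for them: the level is ωB97M-V/def2-TZVP//B3LYP-D3(BJ)/def2-SVP in the gas phase and the energies are given in electronic energy, unless something else is named; a barrier is counted from the separated molecules. For this saddle point the calculation finds a 15.7 kcal/mol barrier in electronic energy above the separated molecules at ωB97M-V/def2-TZVP//B3LYP-D3(BJ)/def2-SVP in the gas phase. The blind forecast of 21.5 kcal/mol for the barrier in electronic energy above the separated molecules at ωB97M-V/def2-TZVP//B3LYP-D3(BJ)/def2-SVP in the gas phase came out 5.8 kcal/mol too high. The ring closure comes with a -50.1 kcal/mol reaction energy in electronic energy between the separate, relaxed molecules of the two sides at ωB97M-V/def2-TZVP//B3LYP-D3(BJ)/def2-SVP in the gas phase. On that side, the blind forecast of -34.0 kcal/mol for the reaction energy in electronic energy between the separate, relaxed molecules of the two sides at ωB97M-V/def2-TZVP//B3LYP-D3(BJ)/def2-SVP in the gas phase came out 16.1 kcal/mol too high.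

That is one number for the climb. I keep the geometries and change the level. Side by side, with the saddle point and the minima on both sides kept as optimised at B3LYP-D3(BJ)/def2-SVP, the barrier in electronic energy above the separated molecules in the gas phase comes to 7.2 kcal/mol at B3LYP-D3(BJ)/def2-SVP, 12.0 kcal/mol at B3LYP-D3(BJ)/def2-TZVP, 11.6 kcal/mol at M06-2X/6-31G(d), 16.7 kcal/mol at ωB97X-D/def2-TZVP and 15.7 kcal/mol at ωB97M-V/def2-TZVP. I take the shifts against the geometry's own level one at a time. Going from B3LYP-D3(BJ)/def2-SVP to B3LYP-D3(BJ)/def2-TZVP//B3LYP-D3(BJ)/def2-SVP, in electronic energy in the gas phase, raises the barrier, counted from the separated molecules, by 4.8 kcal/mol. Going from B3LYP-D3(BJ)/def2-SVP to M06-2X/6-31G(d)//B3LYP-D3(BJ)/def2-SVP, in electronic energy in the gas phase, raises the barrier, counted from the separated molecules, by 4.4 kcal/mol. Going from B3LYP-D3(BJ)/def2-SVP to ωB97X-D/def2-TZVP//B3LYP-D3(BJ)/def2-SVP, in electronic energy in the gas phase, raises the barrier, counted from the separated molecules, by 9.5 kcal/mol.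

The medium is what remains. Going from the gas phase to a conductor-like polarizable continuum model of toluene at B3LYP-D3(BJ)/def2-SVP, in electronic energy, moves the barrier, counted from the separated molecules, by 0.0 kcal/mol, which counts as about the same. Going from the gas phase to the SMD (solvation model based on density) continuum model of toluene at B3LYP-D3(BJ)/def2-SVP, in electronic energy, moves the barrier, counted from the separated molecules, by 0.0 kcal/mol, which counts as about the same. Going from the gas phase to a conductor-like polarizable continuum model of acetonitrile at B3LYP-D3(BJ)/def2-SVP, in electronic energy, moves the barrier, counted from the separated molecules, by 0.1 kcal/mol, which counts as about the same. Going from the gas phase to the SMD (solvation model based on density) continuum model of acetonitrile at B3LYP-D3(BJ)/def2-SVP, in electronic energy, moves the barrier, counted from the separated molecules, by 0.5 kcal/mol, which counts as about the same.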